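`[CH2:6]=[O+:9][O-:2].O=C/[CH:4]=[CH:7]/c1ccco1>>O=C[C@@H:4]1[O:2][O:9][CH2:6][C@H:7]1c1ccco1`

`[CH2:6]=[O+:9][O-:2].CO/[CH:7]=[CH:4]/C=O>>CO[C@H:7]1[CH2:6][O:9][O:2][C@@H:4]1C=O`

Taken from left to right as drawn, the one reaction is a 1,3-dipolar cycloaddition of a carbonyl oxide to an alkene and so is the other.

Both members start from the same carbonyl oxide, with C6 at its methylene end, O9 in the middle and O2 at the other end, and in both the alkene partner carries a formyl group on C4. The left-hand side of each reaction holds these two separate molecules, the alkene with its double bond C7-C4. The right-hand side holds one molecule, built around a five-membered ring of three carbons and two adjacent oxygens. For both members alike, the right-hand side has two bonds that the left-hand side has not: C6-C7 forms and O2-C4 forms. C6-O9 drops to a single bond, and C7-C4 drops to a single bond. The positive formal charge on O9 and the negative one on O2 are gone on the right-hand side. The one changed group is the substituent on C7: in the 2-furyl member a furan ring bonded through a ring carbon, in the methoxy member a methoxy group bonded through its oxygen. On both sides this group sits directly on C7, an atom whose bonds change; on the right-hand side C7 is a ring atom bonded to C4 and C6.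

Lower means more negative or less positive, and a lower member is named only where the two differ by more than 1.0 kcal/mol; the reaction energies compared are electronic ones, from the single level B3LYP-D3(BJ)/def2-SVP; in the solvent model no structure is relaxed again: reactants and products stand as optimised in the gas phase; either member's reaction energy is a difference between the separate, relaxed molecules of the two sides: right-hand side less left-hand side.

In the gas phase the reaction energy of the 2-furyl member is -56.6 kcal/mol and that of the methoxy member -55.3 kcal/mol; the difference comes to 1.3 kcal/mol, and the lower value belongs to the 2-furyl member.

In a conductor-like polarizable continuum model of acetonitrile, -49.8 kcal/mol is computed as the reaction energy of the 2-furyl member, -48.3 kcal/mol as that of the methoxy member: a difference of 1.5 kcal/mol, and the 2-furyl member lies lower.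

The difference, the methoxy member's reaction energy less the 2-furyl member's, is what a formal exchange would cost or give: the methoxy member's reaction forwards together with the 2-furyl member's backwards.

The step from the gas phase to the conductor-like model of acetonitrile changes the reaction energy of the 2-furyl member by +6.8 kcal/mol and that of the methoxy member by +7.0 kcal/mol; that takes the difference from +1.3 kcal/mol to +1.5 kcal/mol: a change of 0.2 kcal/mol.

For this class the count runs over 196 pairs, which draw on 175 reactions: by size, reaction energies shift by 4.6 kcal/mol in the median and differences change by 0.6 kcal/mol; eight in ten differences change by no more than 1.1 kcal/mol; a lower member can be named in the gas phase in 136 pairs: in the conductor-like model of acetonitrile the same member is lower in 127, the other in none, and the call is too close in 9; this pair was itself counted.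

Looking ahead to the next pair of this class, take the difference in the conductor-like model of acetonitrile to be its value in the gas phase: within 1.1 kcal/mol of that value eight times out of ten; the lower member stays the lower in 127 of 136 pairs that can be ranked; the 0.6 kcal/mol of a difference compares with 4.6 kcal/mol for a reaction energy on its own: at least double; the accuracy of the continuum model is not what these counts test.

In this pair the difference changes by 0.2 kcal/mol, within the rule's 1.1 kcal/mol; the 2-furyl member stays the lower member, in the gas phase and in the conductor-like model of acetonitrile.

How often such an estimate holds was counted on some computed cases of the class; for further cases it may hold less often.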